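I read the drawings first. The methoxy member is `[CH2:1]=[O+:3][O-:5].CO/[CH:6]=[CH:4]/C=O>>CO[C@H:6]1[CH2:1][O:3][O:5][C@@H:4]1C=O`. The 2-furyl member is `[CH2:1]=[O+:3][O-:5].O=C/[CH:4]=[CH:6]/c1ccco1>>O=C[C@@H:4]1[O:5][O:3][CH2:1][C@H:6]1c1ccco1`. The dipole is `C=[O+][O-]` in both. C6 carries the varied group: methoxy in one, 2-furyl in the other. C4 is bonded to C6 and carries the formyl group in both. So the change stands directly on a reacting atom.

I count what must happen. Two bonds form. C1-C6 closes at the varied carbon. O5-C4 closes at the carbon bearing the formyl group. C6-C4 drops to a single bond, and C1-O3 drops to a single bond. The drawn product is a five-membered ring.

What should the varied group do? The forecaster reasoned that methoxy would push electron density into the alkene. It expected a stabilized push-pull reactant with a weakly electrophilic C6. The forecaster argued that C1 would have to attack an electron-rich site there, but that premise is mistaken: C6 is the electron-poor end of this alkene, and methoxy enriches C4. The forecaster judged that 2-furyl would be a weaker donor. The forecaster assumed that the ring would lower the acceptor orbital by lengthening the conjugated path. The forecaster concluded that the 2-furyl member would have the lower barrier, and it guessed a size for the gap.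

Energies are given in electronic energy at ωB97M-V/def2-TZVP//B3LYP-D3(BJ)/def2-SVP in the gas phase, unless something else is named, and a barrier is counted from the separated molecules. First, the direction. The blind forecast that the 2-furyl member would have the lower barrier holds: the barrier in electronic energy above the separated molecules at ωB97M-V/def2-TZVP//B3LYP-D3(BJ)/def2-SVP in the gas phase for the methoxy member, 0.6 kcal/mol, is higher than that for the 2-furyl member, -3.4 kcal/mol. Then the size: the blind forecast of 3.0 kcal/mol for the gap by which the 2-furyl member would lie below the other, both barriers taken in electronic energy above the separated molecules at ωB97M-V/def2-TZVP//B3LYP-D3(BJ)/def2-SVP in the gas phase, came out 1.0 kcal/mol too small, which counts as a hit.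

I commit to the comparison as one swap. Swap methoxy on C6 for 2-furyl, and the barrier in electronic energy above the separated molecules at ωB97M-V/def2-TZVP//B3LYP-D3(BJ)/def2-SVP in the gas phase of the 2-furyl member lies 4.0 kcal/mol below that of the methoxy member.

Now I look at each transition state, one bond at a time. Bond orders are Wiberg bond orders in the IAO basis, at B3LYP-D3(BJ)/def2-SVP. The group stands on C6. The next bond to ask about is C1-C6. The share of its change in bond order that C1-C6 has made at the transition state of the methoxy member, 34%, is larger than that at the transition state of the 2-furyl member, 21%. I turn to the other forming bond, O5-C4. The share of its change in bond order that O5-C4 has made at the transition state of the methoxy member, 20%, and that at the transition state of the 2-furyl member, 16%, are about the same. For the pair of forming bonds, the mean share of their change in bond order that the two forming bonds have made at the transition state of the methoxy member, 27%, is larger than that at the transition state of the 2-furyl member, 18%.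

Where on the path does that leave each member? The transition state is early in both members. How evenly do the two bonds change? The synchronicity at the transition state of the 2-furyl member, 0.86, is larger than that at the transition state of the methoxy member, 0.76.

I go to the end of the step. The reaction energy in electronic energy between the separate, relaxed molecules of the two sides at ωB97M-V/def2-TZVP//B3LYP-D3(BJ)/def2-SVP in the gas phase for the 2-furyl member, -63.6 kcal/mol, is lower than that for the methoxy member, -61.0 kcal/mol.

Does the share of C1-C6 go along with the barrier here?

In this pair the lower barrier in electronic energy above the separated molecules at ωB97M-V/def2-TZVP//B3LYP-D3(BJ)/def2-SVP in the gas phase goes with the smaller share of its change in bond order that C1-C6 has made at the transition state.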